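In `C=C(/[CH:4]=[C:6](/C)O)[NH:7]C>>C=C1[CH-:4][C@@:6](C)(O)[N@H+:7]1C`, the bonds to be made and changed are N7-C6 and C6-C4. This step is classed by the bonds that change in it: a carbon-nitrogen bond forms and a carbon-carbon double bond becomes a single bond; the other members are steps that start from one molecule, taken from a public data set and computed anew, that share this pattern. The class takes in which changing bonds share an atom and leaves out all else in a structure; in size the members go up to 10 non-hydrogen atoms.

N7-C6 forms between the nitrogen of a secondary amine and the carbon at the far end of an open-chain diene. In the reactant, one double bond joins a terminal methylene to the carbon that carries N7, and that same carbon is bonded to C4. The other double bond is C6-C4. N7 bears one hydrogen and a methyl group, C4 bears one hydrogen, and C6 bears a methyl group and a hydroxy group. C6-C4 drops to a single bond as N7 attaches to C6. The new bond closes a ring of four atoms: N7, C6, C4 and the carbon with the methylene. In the product as drawn, N7 has a formal positive charge and carries its hydrogen and its methyl group, C4 has a formal negative charge and carries its hydrogen, and C6 has four single bonds, to N7, C4, the methyl group and the hydroxy group. Both C6 and N7 are drawn as stereocentres.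

Electronic energies in the gas phase, barriers from the minimum at the reactant end of the path; both levels on geometries from B3LYP-D3(BJ)/def2-SVP. This step's barrier is 64.4 kcal/mol at M06-2X/def2-TZVP and 62.1 kcal/mol at ωB97M-V/def2-TZVP: it moves by -2.3 kcal/mol. Among the 96 steps of its class computed alike the median move is -1.2 kcal/mol; between -2.0 kcal/mol and 0.0 kcal/mol lie eight of ten: this step lies under the lower end of that span. Take the barrier at M06-2X/def2-TZVP of a next step computed alike and add the median of its class; the barrier at ωB97M-V/def2-TZVP should lie within 1.2 kcal/mol of that: of the steps counted, eight of ten or more bear that out. This step's own barriers, 64.4 kcal/mol at M06-2X/def2-TZVP and 62.1 kcal/mol at ωB97M-V/def2-TZVP, differ by 2.3 kcal/mol; with the median added the sum reads 63.2 kcal/mol and misses by 1.1 kcal/mol: within the allowance; the allowance is the greater distance from the median to an end of the span, so a step past the end nearer the median may still lie within it. This step is itself among the 96 steps counted.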